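`CC(=O)[C:8]#[N+:4][O-:6].CO[C:2]#[CH:5]`

Take the ring of five atoms that the reacting atoms form at the transition state, and walk round it with me. C8, N4 and O6 come from `CC(=O)[C:8]#[N+:4][O-:6]`; C2 and C5 come from `[CH:5]#[C:2]OC`. How are they joined to start with? On the one side, C8 carries the acetyl group and is triple-bonded to N4; N4 carries a positive formal charge and is bonded to O6, which carries a negative formal charge. On the other side, C2 carries the methoxy group and is triple-bonded to C5, and C5 carries the hydrogen.

Which bonds have to be made? Two bonds form: C8-C2 and O6-C5. Those two links close the five atoms into a ring, and you arrive at `CO[c:2]1[cH:5][o:6][n:4][c:8]1C(C)=O`, where C8 carries the acetyl group, C2 the methoxy group and C5 the hydrogen. Read round that ring and you meet C2, C8, N4, O6 and C5 in turn. C8-N4 and C2-C5 are triple bonds on the left of the arrow and ring bonds on the right; N4-O6 is a ring bond on the right too.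

The step drawn here, read from left to right, is a 1,3-dipolar cycloaddition of a nitrile oxide to an alkyne.

So what is open? Where does the transition state lie along the path? How high is the barrier? Do the bonds change in one stage, or one after the other? Keep those questions in mind; we take them in turn as we walk from the reactant end to the product end.

Two conventions come in here. Energies are given in electronic energy at B3LYP-D3(BJ)/def2-SVP in the gas phase, unless something else is named, and a barrier is counted from the complex of the two partners. Also, by bond order is meant the Wiberg bond order in the IAO basis.

Where is the top of the climb? The transition state lies at 25% of the stretch of the path in which the bonds change. Stop there and look at the two pairs of atoms that are to be joined, C8-C2 and O6-C5: 25% into the stretch of the path in which the bonds change, the electronic energy at B3LYP-D3(BJ)/def2-SVP in the gas phase stands at 16.1 kcal/mol above the complex of the two partners; C8-C2 is 2.24 Å long (bond order 0.26), O6-C5 is 2.33 Å long (0.20).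

How high is this top, counted as a barrier? The calculation gives a 16.1 kcal/mol barrier in electronic energy above the complex of the two partners at B3LYP-D3(BJ)/def2-SVP in the gas phase. Right beside it stands a 20.1 kcal/mol barrier in electronic energy above the complex of the two partners at ωB97M-V/def2-TZVP//B3LYP-D3(BJ)/def2-SVP in the gas phase. And how does its position read, early or late? Judged by how far the bond changes have come, the transition state is early.

Now move your eye past the top, stay with the same two pairs of atoms, and read their lengths and bond orders again further along the stretch.

75% into the stretch of the path in which the bonds change, the electronic energy at B3LYP-D3(BJ)/def2-SVP in the gas phase stands at 31.3 kcal/mol below the complex of the two partners; C8-C2 is 1.64 Å long (bond order 0.97), O6-C5 is 1.79 Å long (0.81). At 75% of that stretch the path is not yet at its end: the energy there lies 46.0 kcal/mol above the minimum at the product end of the path. The step as a whole comes out at a reaction energy of -77.3 kcal/mol in electronic energy between the minima at the two ends of the path at B3LYP-D3(BJ)/def2-SVP in the gas phase.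

Do the bonds change in one stage, or one after the other? Along the path the bonds change in one stage. And where on the stretch does each of the two new bonds reach its midpoint? C8-C2 is half changed at 45% of the stretch of the path in which the bonds change, and O6-C5 is half changed at 53% of that stretch.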